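The question is which bonds change in the step `c1(-c2[nH]c(c(C(OCC)=O)cn2)=O)cccc([c:3]1[O-:9])CC=C.[CH3:1][Br:5]>>O=c1c(C(OCC)=O)cnc([nH]1)-c1[c:3]([O:9][CH3:1])c(ccc1)CC=C.[Br-:5]`, and how high its barrier is. O9 carries the negative charge of the substrate and sits on the ring carbon C3. The two ring positions next to C3 bear an allyl group and a pyrimidinone ring, and that ring carries the ester group. C1 is the methyl carbon of the bromomethane, with three hydrogens and Br5 as its neighbours. One bond must form, O9-C1, and one must break, C1-Br5.

What happens here is an SN2 attack on an alkyl halide by an aryloxide.

From the structures one would expect the open methyl carbon and the bromide leaving group to help the step. The forecaster reasoned that the charge on O9 would be spread into its ring and drawn further into the neighbouring ring with the ester group. It also reasoned that the hydrogen on that ring's nitrogen would bind O9 in the reactants, and that this contact would have to weaken as O9 lost charge. The forecaster concluded that both effects should raise the barrier above that of a simple phenoxide. The forecaster reasoned that a stabilised and weak nucleophile should give a late transition state. It expected C1-Br5 to be stretched beyond its normal length and O9-C1 to remain long.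

For the transition state, charges and Wiberg bond orders are those of GFN2-xTB. The bromomethane has C1-Br5 at 1.95 Å in the path's first minimum. The saddle point shows lengths of 1.88 Å for O9-C1 and 2.54 Å for C1-Br5 at the transition state. For the forming bond, the guess of 1.97 Å for O9-C1 lay 0.09 Å too long. The forecast of 2.42 Å for C1-Br5 turned out 0.12 Å too short. The other side of the step has O9-C1 measuring 1.45 Å at the end of the path.

The optimised saddle point carries an O9-C1 bond order of 0.46 at the saddle point and a C1-Br5 bond order of 0.43. The oxygen's link to the ring appears there with a C3-O9 bond order of 1.22.

Which partner gives electrons? The substrate has given up charge at the saddle point, and the bromomethane has taken up charge at the saddle point.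

How high is the step? Energies and coordinates were computed with OrbMol v2, a neural network potential. The zero is the complex of the two partners, in gas-phase free energy (low modes after Grimme, 298 K, 1 atm), unless said otherwise. The calculation finds a barrier of 23.6 kcal/mol. The blind guess of 19.0 kcal/mol for the barrier ended up 4.6 kcal/mol too low. The barrier belongs to one starting conformer. The potential was fitted to ωB97M-V with def2-TZVPD.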